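`[CH3:5][OH:3].CCC/[N:7]=[CH:8]/c1ccccc1>>[CH2:5]=[O:3].CCC[NH:7][CH2:8]c1ccccc1`

`[CH3:5][OH:3].N#CC/[N:7]=[CH:8]/c1ccccc1>>[CH2:5]=[O:3].N#CC[NH:7][CH2:8]c1ccccc1`

Read from left to right, both reactions drawn here are of one class: each is an uncatalysed transfer of two hydrogens from an alcohol to an imine.

The propyl member, drawn first, and the cyanomethyl member, drawn second, share one alcohol, methanol, and one kind of partner, an imine that bears a phenyl ring on its carbon. The bond changes are the same in each. H5-C5 breaks and H5-C8 forms, so H5 passes from the carbon of methanol to the imine carbon. O3-H3 breaks and H3-N7 forms, so H3 passes from the oxygen of methanol to the imine nitrogen. C5-O3 rises to a double bond, and C8-N7 drops to a single bond. The one group that differs stands on N7. In the propyl member it is a straight chain of three carbons; in the cyanomethyl member it is a methylene carrying a cyano group, with that methylene bonded to N7. Each group therefore sits directly on a reacting atom, one that gains a bond to H3, and its own bonds are drawn alike on both sides of the arrow. Each reaction gives formaldehyde, made of C5 and O3, and a secondary amine. In that amine N7 holds the former H3, its original group and a benzyl group, whose methylene carbon is C8, now bearing the former H5.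

Every barrier below is computed at B3LYP-D3(BJ)/def2-SVP in the gas phase; both kinds of energy rest on the geometries computed at B3LYP-D3(BJ)/def2-SVP, and the harmonic frequencies are computed there too; a barrier means, for both members, the height above the separated molecules; at 1.0 kcal/mol or less a gap counts as too close to call; the free energies are for 298.15 K, each molecule taken as an ideal gas at 1 atm; the free energy, unlike the electronic energy, counts that two separate molecules give up free motion to reach one saddle point.

In electronic energy, the propyl member has a barrier of 20.5 kcal/mol and the cyanomethyl member one of 21.6 kcal/mol; the gap is 1.1 kcal/mol, and the lower barrier is the propyl member's.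

The propyl member's barrier stands at 30.7 kcal/mol and the cyanomethyl member's at 31.6 kcal/mol in free energy: the two lie 0.9 kcal/mol apart, too close to call.

Going from electronic energy to free energy, the barrier of the propyl member moves by +10.2 kcal/mol, that of the cyanomethyl member by +10.0 kcal/mol; taken as the cyanomethyl member's barrier less the propyl member's, the gap is +1.1 kcal/mol in electronic energy and +0.9 kcal/mol in free energy, a move of 0.2 kcal/mol.

Over 166 counted pairs, made of 154 reactions of this class, barriers move by 10.4 kcal/mol in the median, gaps by 0.5 kcal/mol, each taken without its sign; in eight of ten pairs the gap moves by 0.9 kcal/mol at most; among the 95 pairs with a called gap in electronic energy the order is the same in free energy for 77, the other way round for none and too close to call for 18; this pair is among those counted.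

With a further pair of the class in view, the gap in free energy is estimated as the gap in electronic energy, plus or minus 0.9 kcal/mol in eight cases of ten; a single barrier is another matter: its median move, 10.4 kcal/mol, is at least twice the gap's, 0.5 kcal/mol; what is counted is what the change of the kind of energy does to a pair's gap, not the error of the harmonic treatment.

The gap of this pair moves by 0.2 kcal/mol, which lies within the 0.9 kcal/mol that covers eight cases of ten; the order of the two is called in electronic energy and too close to call in free energy.

How often such an estimate holds was counted on some computed cases of the class; for further cases it may hold less often.

Outside that comparison, on the same geometries, the more reliable ωB97M-V/def2-TZVP gives electronic barriers of 30.8 kcal/mol for the propyl member and 32.0 kcal/mol for the cyanomethyl member.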